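The forecaster saw the structures of this step, the bonds that change, the level and the medium, and saw no number of the calculation. The reaction as drawn is `C[SiH2:5][O:6]/[CH:9]=[CH:8]\[C:7](C)=[O:2]>>C[SiH2:5][O:2]/[C:7](C)=[CH:8]\[CH:9]=[O:6]`. As drawn, from left to right, this step is a 1,5-shift of a silyl group between the two oxygens of a silyl enol ether of a 1,3-dicarbonyl compound.

In the reactant, Si5 carries a methyl group and two hydrogens and is bonded to O6. O6 is bonded to C9, and C9 is doubly bonded to C8. C8 is bonded to C7, which bears a methyl group and is doubly bonded to O2. C9 and C8 each carry one hydrogen. The chain from O6 to O2 thus holds three carbons, with one oxygen at each end. In the product the silicon group is bonded to O2, C7 is the carbon of the new silyl enol ether, and C9 has become an aldehyde carbon. Two bonds to silicon are involved: the O2-Si5 bond forms and the O6-Si5 bond breaks. In the drawing, C7-C8 rises to a double bond and C9-O6 rises to a double bond, while O2-C7 drops to a single bond and C8-C9 drops to a single bond.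

The forecaster reasoned that the geometry of the carbon-carbon double bond placed the two oxygens on the same side of the chain, within reach of one silicon. It reasoned that silicon would readily expand its coordination and accept a second oxygen, so that both silicon-oxygen bonds would be partly made at the transition state. The forecaster thought this arrangement would cost less than breaking a silicon-oxygen bond outright. It expected the cyclic geometry to add no further penalty. From that cost the forecaster inferred a figure for the barrier. The forecaster argued that two chemically similar oxygens and a nearly thermoneutral step should give a transition state close to symmetric. It concluded that the transition state would be central. It expected the forming O2-Si5 bond to be slightly longer than the breaking O6-Si5 bond, with both stretched beyond a normal silicon-oxygen single bond.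

The first question is what connects the two ends of the step. The calculation locates a saddle point with a single imaginary frequency of 201i cm-1, and the path runs in one stage.

How far has the silicon moved from its first oxygen at that point? In the calculation, the silicon begins on O6, with O6-Si5 measuring 1.72 Å at the reactant end of the path. The optimised saddle point has O6-Si5 measuring 1.92 Å at the transition state. The forecast of 1.86 Å for O6-Si5 is 0.06 Å shorter than the calculated value and counts as a hit.

And on the oxygen that receives the silicon? The saddle point holds O2-Si5 measuring 1.92 Å. The forecast of 1.95 Å for O2-Si5 is 0.03 Å longer than the calculated value and counts as a hit. O2-Si5 at the transition state, 1.92 Å, and O6-Si5, 1.92 Å, are about the same. Then comes O2-Si5 measuring 1.72 Å at the product end of the path.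

Next comes the electronic side of the shift. Charges are IAO charges and bond orders are Wiberg bond orders in the IAO basis, at B3LYP-D3(BJ)/def2-SVP. The departing oxygen carries -0.52 e on O6 at the reactant end of the path, and then -0.45 e on O6 at the transition state. The receiving oxygen carries -0.45 e on O2 at the reactant end of the path, and then -0.47 e on O2 at the transition state. The silicon carries 1.01 e on Si5 at the reactant end of the path, and then 1.00 e on Si5 at the transition state.

What do the bonds of the chain look like at the saddle point? The two silicon-oxygen bonds stand at a bond order of 0.46 for O2-Si5 and a bond order of 0.46 for O6-Si5. Along the chain, the carbon-carbon links show a bond order of 1.33 for C7-C8 and a bond order of 1.40 for C8-C9. The carbon-oxygen links show a bond order of 1.43 for C9-O6 and a bond order of 1.41 for O2-C7.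

The motion across the saddle point involves both silicon-oxygen bonds: O2-Si5 makes up 49% of the stretching of the two forming and breaking bonds in the imaginary mode, and O6-Si5 makes up 51% of the stretching of the two forming and breaking bonds in the imaginary mode. How far has each of them come? O2-Si5 has covered 61% of the way to its product bond order at the transition state, and O6-Si5 has covered 39% of the way to its product bond order. On average the two forming and breaking bonds stand at 50% of their change in bond order. As to the position of the transition state, the blind forecast that the transition state would be central holds: this is a central transition state.

How high is the step? Unless something else is named, an energy here is a free energy (low modes after Grimme, 1 M) at ωB97M-V/def2-TZVP on geometries from B3LYP-D3(BJ)/def2-SVP in the gas phase, and a barrier is counted from the reactant at its lowest located minimum. The overall balance of the step is a reaction energy of 0.7 kcal/mol in free energy (low modes after Grimme, 1 M) between the separate, relaxed molecules of the two sides at ωB97M-V/def2-TZVP//B3LYP-D3(BJ)/def2-SVP in the gas phase. The crossing itself costs a barrier of 6.7 kcal/mol in free energy (low modes after Grimme, 1 M) above the reactant at its lowest located minimum at ωB97M-V/def2-TZVP//B3LYP-D3(BJ)/def2-SVP in the gas phase. The blind forecast of 22.0 kcal/mol for the barrier in free energy (low modes after Grimme, 1 M) above the reactant at its lowest located minimum at ωB97M-V/def2-TZVP//B3LYP-D3(BJ)/def2-SVP in the gas phase lies 15.3 kcal/mol over the calculated value.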